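In `CC(=O)[C:6]#[N+:9][O-:7].NC(=O)[CH:3]=[CH2:8]>>CC(=O)[C:6]1=[N:9][O:7][CH2:8][C@@H:3]1C(N)=O`, which bonds have to be made and broken, what stands on each side of the step, and what margin does this step teach for a further step of its class?

The step drawn here, read from left to right, is a 1,3-dipolar cycloaddition of a nitrile oxide to an alkene.

Two bonds have to be made, C6-C3 and O7-C8, and the drawing shows none broken outright: C6-N9 goes from triple to double, and C3-C8 drops to a single bond. One reactant is an acetyl nitrile oxide. Its C6 carries the acetyl group and is triple-bonded to N9, which bears the formal positive charge, while O7, bonded to N9, bears the formal negative charge. The other reactant is acrylamide, in which C3 carries the carboxamide group and one hydrogen, and C8 is the terminal methylene end. The product is one neutral molecule, an isoxazoline, whose ring of five atoms runs C6, N9, O7, C8, C3. The acetyl group stands on C6 and the carboxamide group on C3, a stereocentre drawn with a single configuration. C8 is now a methylene between O7 and C3.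

Only the level of the energy changes: the geometries are those of B3LYP-D3(BJ)/def2-SVP; the energies are electronic, in the gas phase; a reaction energy is the difference between the separate, relaxed molecules of the two sides.

This step's reaction energy is -44.7 kcal/mol at B3LYP/def2-SVP and -51.7 kcal/mol at B3LYP-D3(BJ)/def2-SVP; the shift is -7.0 kcal/mol.

In this class, with 1,539 steps counted, shifts run from -8.8 kcal/mol to -5.9 kcal/mol in eight cases of ten, with a median of -7.3 kcal/mol; among those counted, this step lies inside that span.

On a further step of the class, take 7.3 kcal/mol off its reaction energy at B3LYP/def2-SVP to estimate the one at B3LYP-D3(BJ)/def2-SVP, usually to within 1.5 kcal/mol (how far the span above reaches from its median); such a margin covers the move from one level to the other and says nothing of the error left at the second.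

Applied to this step, the rule turns -44.7 kcal/mol into -52.0 kcal/mol (less 7.3 kcal/mol); at B3LYP-D3(BJ)/def2-SVP the calculation gives -51.7 kcal/mol, a gap of 0.3 kcal/mol, inside the margin.

How often such an estimate holds was counted on some computed cases of the class; for further cases it may hold less often.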